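Let us read the drawing before anything else. The reactant is `[H]/N=[CH:9]/[CH:8]=[C:6]=N`. C9 carries H9 and is doubly bonded to a nitrogen that bears a hydrogen. Next to it sits C8, a methine carbon. C8 is doubly bonded to C6, and C6 is in turn doubly bonded to the terminal nitrogen. In the product, `[H]/N=[CH:6]\[CH:8]=[C:9]=N`, the former H9 stands on C6 and C9 has the cumulated position. So C6-H9 forms and C9-H9 breaks. As drawn, C9-C8 rises to a double bond and C8-C6 drops to a single bond. The reacting atoms C9, C8, C6 and H9 make a ring of four atoms at the saddle point.

What would one say from the structures alone? The forecaster reasoned that the two carbons merely exchange roles, so that both sides should be the same molecule (strictly a mistake, since as drawn the reactant is the E imine and the product the Z) and the saddle point should be symmetric. It reasoned that the two bonds to H9 would then have equal lengths and would have changed by the same amount. The forecaster pictured a hydrogen bridging two carbons in a tight four-membered arrangement and guessed its distance to each from that. The forecaster argued that H9 would be only weakly bonded to both carbons at once, and it thought that neither nitrogen could take up the hydrogen. The forecaster concluded that the climb should be that of an unassisted shift of this kind, with some relief expected from the unsaturated framework.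

The RGD1 data set gives the saddle point and the energies: electronic energies at B3LYP-D3/TZVP in the gas phase, each side as the set optimised it. Ours, on the set's geometries, are the bond orders (Wiberg, IAO basis) and the IAO charges, at B3LYP-D3(BJ)/def2-SVP. The set assigned the saddle point to this reaction with a trained classifier, and it reports no path followed from it at a DFT level.

Now to the geometry around H9, where we find that C6-H9 at the transition state, 1.44 Å, and C9-H9, 1.44 Å, are about the same. On the forming bond: the blind forecast of 1.38 Å for C6-H9 at the transition state is 0.06 Å shorter than the calculated value and counts as a hit. On the breaking bond: the forecast of 1.38 Å for C9-H9 is 0.06 Å shorter than the calculated value and counts as a hit.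

How much bonding does H9 keep to each carbon? The calculation gives a C6-H9 bond order of 0.42 and a C9-H9 bond order of 0.42. The carbon skeleton shows a C9-C8 bond order of 1.34 and a C8-C6 bond order of 1.34. On how much each bond to H9 has changed: C6-H9 has made 45% of its change in bond order, and C9-H9 has made 55% of its change in bond order. On these two bonds set side by side: the blind forecast that the two bonds would be equally far along at the transition state has the numbers leaning against it: they put the breaking C9-H9 ahead in its change in bond order, though not by enough on every measure for a firm call. On where the saddle point stands between the two sides: the transition state is central.

How high is it, then? The calculation gives a 57.7 kcal/mol barrier above the reactant. On that height: the blind forecast of 70.0 kcal/mol for the barrier lies 12.3 kcal/mol over the calculated value. For the two sides the calculation gives a 0.0 kcal/mol reaction energy. For the way back the calculation gives a reverse barrier of 57.7 kcal/mol above the product.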